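How do I read this step from its structures, and what margin do I keep when I carry its numbers to a further step of the same class?

Start with the drawing, `[CH:1]#[N+:7][S-:6].FC(F)(F)Oc1ccc([C:8]#[N:3])cc1>>FC(F)(F)Oc1ccc(-[c:8]2[s:6][n:7][cH:1][n:3]2)cc1`, and with what sits at the reacting atoms. On the left, C1 carries one hydrogen and a triple bond to N7. N7 bears a formal positive charge and is joined to S6, the end atom of the chain, which bears a formal negative charge. In the other molecule, C8 carries a benzene ring and a triple bond to N3, and N3 has no further substituent. Para to C8 on that benzene ring stands the trifluoromethoxy group, attached through its oxygen.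

As drawn, from left to right, this step is a 1,3-dipolar cycloaddition of a nitrile sulfide to a nitrile.

The molecule `C#[N+][S-]` is the parent nitrile sulfide, a chain of three heavy atoms, and `[N:3]#[C:8]c1ccc(OC(F)(F)F)cc1` is a para-substituted benzonitrile. The two sides differ in the number of molecules: two on the left, one on the right, `FC(F)(F)Oc1ccc(-[c:8]2[n:3][cH:1][n:7][s:6]2)cc1`, a thiadiazole that bears the substituted benzene ring at C8.

On the product side, C1-N3 forms, and this new bond joins the hydrogen-bearing end of the chain to the nitrile nitrogen. S6-C8 forms as well, joining the sulfur to the nitrile carbon. No pair of atoms bonded on the left comes apart. C1-N7 and N3-C8 are triple on the left, and on the right each can be written as a double bond of the ring. The five-membered ring runs C8, S6, N7, C1, N3 and closes back on C8. C1 now has N7 and N3 as neighbours besides its hydrogen. The product is drawn with no formal charges.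

Only the level of the energy changes: the geometries are those of B3LYP-D3(BJ)/def2-SVP; a reaction energy is the difference between the separate, relaxed molecules of the two sides; all energies are electronic energies in the gas phase.

For this step the calculation gives a reaction energy of -56.3 kcal/mol at M06-2X/def2-TZVP and of -60.6 kcal/mol at ωB97M-V/def2-TZVP; that is a shift of -4.3 kcal/mol.

Within the class, over 61 counted steps, the median shift is -5.0 kcal/mol and eight of ten fall between -5.6 kcal/mol and -4.2 kcal/mol; among those counted, this step lies inside that span.

For a further step of this class, take 5.0 kcal/mol off its reaction energy at M06-2X/def2-TZVP to estimate the one at ωB97M-V/def2-TZVP; the margin is 0.8 kcal/mol, that span's farthest reach from its median; what the margin covers is the shift's spread among the counted steps, not the error of either level.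

Worked on this step, -56.3 kcal/mol less 5.0 kcal/mol makes -61.3 kcal/mol, where ωB97M-V/def2-TZVP gives -60.6 kcal/mol, 0.7 kcal/mol away, inside the margin.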